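One bond has to be made and one broken in `C[C:7](=O)[O:2]/[C:8](C)=[CH:6]\[C:3](c1ccoc1)=[O:9]>>C[C:7](=O)[O:9]/[C:3](c1ccoc1)=[CH:6]\[C:8](C)=[O:2]`: O9-C7 forms and O2-C7 breaks. The step drawn here, read from left to right, is a 1,5-shift of an acyl group between the two oxygens of an enol ester of a 1,3-dicarbonyl compound. In the reactant `C[C:7](=O)[O:2]/[C:8](C)=[CH:6]\[C:3](=[O:9])c1ccoc1`, C7 is the carbonyl carbon of an acetyl group attached at O2, and O9 is the carbonyl oxygen on C3. The five atoms O2, C8, C6, C3 and O9 form an open chain, with a methyl group on C8 and the furan ring on C3. Along this chain, C3-C6 rises to a double bond and C8-O2 rises to a double bond. O9-C3 drops to a single bond and C6-C8 drops to a single bond. The product `C[C:8](=[O:2])/[CH:6]=[C:3](\[O:9][C:7](C)=O)c1ccoc1` carries the acetyl group on O9.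

How high is the saddle point between these two structures? How far does that height differ from one level to another? And how do the two sides compare in energy? The saddle point and the minima on both sides were optimised at B3LYP-D3(BJ)/def2-SVP, and every other level here is a single point on those geometries. For what follows, the level is B3LYP-D3(BJ)/def2-SVP in the gas phase and the energies are given in electronic energy, unless something else is named; a barrier is counted from the reactant at its lowest located minimum.

Take the shifts first, one level at a time. To begin, going from B3LYP-D3(BJ)/def2-SVP to PBE0-D3(BJ)/def2-SVP//B3LYP-D3(BJ)/def2-SVP, in electronic energy in the gas phase, moves the barrier, counted from the reactant at its lowest located minimum, by 0.2 kcal/mol, which counts as about the same. Next, going from B3LYP-D3(BJ)/def2-SVP to M06-2X/6-31G(d)//B3LYP-D3(BJ)/def2-SVP, in electronic energy in the gas phase, raises the barrier, counted from the reactant at its lowest located minimum, by 3.7 kcal/mol. Three levels remain, which share one name and differ in basis set. With the basis set of the geometry's own level, going from B3LYP-D3(BJ)/def2-SVP to ωB97X-D/def2-SVP//B3LYP-D3(BJ)/def2-SVP, in electronic energy in the gas phase, raises the barrier, counted from the reactant at its lowest located minimum, by 2.6 kcal/mol. With a second basis set, going from B3LYP-D3(BJ)/def2-SVP to ωB97X-D/6-311+G(d,p)//B3LYP-D3(BJ)/def2-SVP, in electronic energy in the gas phase, raises the barrier, counted from the reactant at its lowest located minimum, by 2.3 kcal/mol. With the third basis set of the series, going from B3LYP-D3(BJ)/def2-SVP to ωB97X-D/def2-TZVP//B3LYP-D3(BJ)/def2-SVP, in electronic energy in the gas phase, raises the barrier, counted from the reactant at its lowest located minimum, by 2.7 kcal/mol.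

The barriers themselves stand in the same order of levels. The climb to the saddle point comes out as a 12.1 kcal/mol barrier in electronic energy above the reactant at its lowest located minimum at B3LYP-D3(BJ)/def2-SVP in the gas phase. Then stands an 11.9 kcal/mol barrier in electronic energy above the reactant at its lowest located minimum at PBE0-D3(BJ)/def2-SVP//B3LYP-D3(BJ)/def2-SVP in the gas phase. Next comes a 15.8 kcal/mol barrier in electronic energy above the reactant at its lowest located minimum at M06-2X/6-31G(d)//B3LYP-D3(BJ)/def2-SVP in the gas phase. The series of three opens with a 14.7 kcal/mol barrier in electronic energy above the reactant at its lowest located minimum at ωB97X-D/def2-SVP//B3LYP-D3(BJ)/def2-SVP in the gas phase. It continues with a 14.4 kcal/mol barrier in electronic energy above the reactant at its lowest located minimum at ωB97X-D/6-311+G(d,p)//B3LYP-D3(BJ)/def2-SVP in the gas phase. It ends with a 14.8 kcal/mol barrier in electronic energy above the reactant at its lowest located minimum at ωB97X-D/def2-TZVP//B3LYP-D3(BJ)/def2-SVP in the gas phase.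

What remains is how the two sides stand against each other. The geometry's own level returns a 0.0 kcal/mol reaction energy in electronic energy between the separate, relaxed molecules of the two sides at B3LYP-D3(BJ)/def2-SVP in the gas phase. In the same order of levels there follow a 0.1 kcal/mol reaction energy in electronic energy between the separate, relaxed molecules of the two sides at PBE0-D3(BJ)/def2-SVP//B3LYP-D3(BJ)/def2-SVP in the gas phase and a 0.1 kcal/mol reaction energy in electronic energy between the separate, relaxed molecules of the two sides at M06-2X/6-31G(d)//B3LYP-D3(BJ)/def2-SVP in the gas phase. The series of three then gives a 0.4 kcal/mol reaction energy in electronic energy between the separate, relaxed molecules of the two sides at ωB97X-D/def2-SVP//B3LYP-D3(BJ)/def2-SVP in the gas phase, a 0.2 kcal/mol reaction energy in electronic energy between the separate, relaxed molecules of the two sides at ωB97X-D/6-311+G(d,p)//B3LYP-D3(BJ)/def2-SVP in the gas phase and a 0.3 kcal/mol reaction energy in electronic energy between the separate, relaxed molecules of the two sides at ωB97X-D/def2-TZVP//B3LYP-D3(BJ)/def2-SVP in the gas phase.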